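The first thought on seeing `C[C@@H:5]1[CH:2]=[C:6](c2ccncc2)[CH2:1][C:3](=O)[O:4]1>>C/[CH:5]=[CH:2]\[C:6](c1ccncc1)=[CH2:1].O=[C:3]=[O:4]` would be that the six-membered ring should come apart into two molecules. The ring is built from C1, C3, O4, C5, C2 and C6. C5 bears the methyl group and is bonded to O4, and C3 is the carbonyl carbon of the ester group, with O4 as its ring oxygen. C1 is a methylene group between C3 and C6, and C6 carries the pyridyl group and is doubly bonded to C2. The step drawn here, read from left to right, is a retro-hetero-Diels-Alder loss of carbon dioxide from a 3,6-dihydro-2-pyranone to a diene. As drawn, C1-C3 and C5-O4 break, O4-C3 rises to a double bond in the departing carbon dioxide, C1-C6 and C2-C5 rise to double bonds, and C6-C2 drops to a single bond.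

The forecaster reasoned that the two breaking bonds differ in nature. It reasoned that the carbon-oxygen bond is the shorter and the more polar of the two. The forecaster argued that O4 already belongs to the ester group, and that the emerging carbon dioxide should gain stabilization as this bond stretches. The methyl group was thought to aid C5 as that carbon became allylic-like. The forecaster concluded that the carbon-oxygen cleavage should run ahead of the carbon-carbon cleavage. It expected C5-O4 to be the shorter of the two at the transition state. The forecaster argued that carbon-carbon bonds are longer to begin with and lag in such fragmentations, and it expected C1-C3 to reach the larger distance. For the climb, the forecaster reasoned that this ring needs thermal energy to lose a small stable molecule. It thought that the release of carbon dioxide and the formation of a diene conjugated with the pyridyl group should ease the climb relative to an all-carbon analogue. The forecaster judged that both bonds would be well stretched without being fully broken, and that the transition state would sit centrally.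

The calculation locates a saddle point with a single imaginary frequency of 511i cm-1. The carbon-carbon bond of the ring is the place to begin, with a C1-C3 distance of 1.52 Å at the reactant end of the path and a C1-C3 distance of 1.77 Å at the transition state. The forecast of 2.20 Å for C1-C3 was 0.43 Å too long. The carbon-oxygen bond comes next, with a C5-O4 distance of 1.44 Å at the reactant end of the path and a C5-O4 distance of 2.26 Å at the transition state. The forecast of 2.02 Å for C5-O4 was 0.24 Å too short.

The electronic description of these atoms needs its own convention: the charges are IAO charges and the bond orders are of Wiberg's kind, in the IAO basis, at B3LYP-D3(BJ)/def2-SVP. The ring oxygen carries a charge of -0.33 e on O4 at the reactant end of the path and a charge of -0.46 e on O4 at the transition state. The carbonyl carbon has a charge of 0.52 e on C3 at the reactant end of the path and a charge of 0.54 e on C3 at the transition state. At the other ring carbon of the breaking carbon-oxygen bond stand a charge of 0.09 e on C5 at the reactant end of the path and a charge of 0.07 e on C5 at the transition state.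

The two breaking bonds show a C1-C3 bond order of 0.62 and a C5-O4 bond order of 0.23. The new diene framework has a C1-C6 bond order of 1.25 and a C2-C5 bond order of 1.47. In the emerging carbon dioxide stands an O4-C3 bond order of 1.52, and the former double bond of the ring shows a C6-C2 bond order of 1.38. C1-C3 stands at 36% of its change in bond order, and C5-O4 stands at 75% of its change in bond order. The two breaking bonds have made 55% of their change in bond order on average. The blind forecast that the transition state would be central holds: this is a central transition state. Along the path C1-C3 lags behind C5-O4, and along the path the bonds change in one stage. The motion across the saddle point divides as well: C1-C3 makes up 58% of the stretching of the two breaking bonds in the imaginary mode, and C5-O4 makes up 42% of the stretching of the two breaking bonds in the imaginary mode.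

The energy of the step remains. Energies are given in electronic energy at ωB97M-V/def2-TZVP//B3LYP-D3(BJ)/def2-SVP in the gas phase, unless something else is named, and a barrier is counted from the minimum at the reactant end of the path. The step comes with a reaction energy of 1.8 kcal/mol in electronic energy between the minima at the two ends of the path at ωB97M-V/def2-TZVP//B3LYP-D3(BJ)/def2-SVP in the gas phase. Going from the gas phase to a conductor-like polarizable continuum model of acetonitrile at B3LYP-D3(BJ)/def2-SVP, in electronic energy, lowers the barrier, counted from the reactant at its lowest located minimum, by 2.6 kcal/mol. Going from the gas phase to a conductor-like polarizable continuum model of toluene at B3LYP-D3(BJ)/def2-SVP, in electronic energy, lowers the barrier, counted from the reactant at its lowest located minimum, by 1.3 kcal/mol. The height of the climb itself is the final question. On the geometries optimised at B3LYP-D3(BJ)/def2-SVP, the saddle point's and those of the minima on both sides, the barrier in electronic energy above the minimum at the reactant end of the path in the gas phase comes to 43.3 kcal/mol at B3LYP-D3(BJ)/def2-SVP, 40.2 kcal/mol at B3LYP-D3(BJ)/def2-TZVP, 53.1 kcal/mol at M06-2X/6-31G(d), 46.4 kcal/mol at PBE0-D3(BJ)/def2-TZVP and 49.7 kcal/mol at ωB97M-V/def2-TZVP. The blind forecast of 38.0 kcal/mol for the barrier in electronic energy above the minimum at the reactant end of the path at ωB97M-V/def2-TZVP//B3LYP-D3(BJ)/def2-SVP in the gas phase was 11.7 kcal/mol too low.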